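What happens along the path of `O=c1o[cH:3][cH:7][cH:5][cH:8]1.C[C:6](c1ccc(F)cc1)=[CH2:2]>>C[C@@:6]1(c2ccc(F)cc2)[C@H:3]2OC(=O)[C@H:8]([CH:5]=[CH:7]2)[CH2:2]1`, and how high is its barrier?

In the pyrone, C8 sits next to the ring carbonyl carbon and C3 is bonded to the ring oxygen, with C7 and C5 lying between them. In the alkene, C2 is a bare methylene end, while C6 carries a methyl group and a fluorophenyl ring. Two bonds form, C8-C2 and C3-C6. C2-C6, C3-C7 and C5-C8 drop to single bonds and C5-C7 rises to a double bond.

The step drawn here, read from left to right, is a Diels-Alder reaction of a 2-pyrone with an alkene.

From these structures the forecaster reasoned that the methylene at C2 would be exposed and that the methyl group and the aryl ring would encumber C6. Any positive character building up at C6 should be stabilized by those same two groups. The forecaster concluded that C8-C2 would change before C3-C6. The forecaster assumed that neither partner could hold a zwitterion or diradical for long, so the path should run in one continuous stage through a single saddle. The forecaster pictured a central transition state. The barrier would have to pay for giving up the weak stabilization of the pyrone ring and for the encumbered C6, and dispersion between the aryl ring and the pyrone should repay part of that cost.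

Now the calculation. What follows is electronic energy at B3LYP-D3(BJ)/def2-SVP in the gas phase wherever nothing else is named, with each barrier counted from the complex of the two partners. Charges are IAO charges and bond orders are Wiberg bond orders in the IAO basis.

Along the path the atoms to follow are C8 with C2 and C3 with C6: 24% into the stretch of the path in which the bonds change, the electronic energy at B3LYP-D3(BJ)/def2-SVP in the gas phase stands at 19.9 kcal/mol above the complex of the two partners; C8-C2 is 2.37 Å long (bond order 0.17), C3-C6 is 2.54 Å long (0.11).

Where does the transition state lie? The transition state comes at 49% of the stretch of the path in which the bonds change. Its place on the path: the blind forecast that the transition state would be central holds: judged by how far the bond changes have come, the transition state is central.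

How high is the saddle? The calculation gives a barrier of 26.0 kcal/mol in electronic energy above the complex of the two partners at B3LYP-D3(BJ)/def2-SVP in the gas phase, and beside it stands a barrier of 28.5 kcal/mol in electronic energy above the complex of the two partners at ωB97M-V/def2-TZVP//B3LYP-D3(BJ)/def2-SVP in the gas phase. The blind forecast of 23.0 kcal/mol for the barrier in electronic energy above the complex of the two partners at B3LYP-D3(BJ)/def2-SVP in the gas phase lies 3.0 kcal/mol under the calculated value.

Do C8-C2 and C3-C6 change together or one after the other? C8-C2 reaches half of its change at 50% of the stretch of the path in which the bonds change, and C3-C6 reaches half of its change at 59% of that stretch. The blind forecast that C8-C2 would change before C3-C6 along the path has the numbers leaning its way: they put C8-C2 ahead, though not by enough on every measure for a firm call.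

For C8-C2 and C3-C6 again, 50% into the stretch of the path in which the bonds change, the electronic energy at B3LYP-D3(BJ)/def2-SVP in the gas phase stands at 26.0 kcal/mol above the complex of the two partners; C8-C2 is 2.09 Å long (bond order 0.48), C3-C6 is 2.27 Å long (0.35).

The point at 50% of that stretch is not the path's end: its energy stands 36.8 kcal/mol above the minimum at the product end of the path. The step has a reaction energy in electronic energy between the minima at the two ends of the path at B3LYP-D3(BJ)/def2-SVP in the gas phase that comes to -10.8 kcal/mol.

The blind forecast that the path would run in one stage holds: the path runs in one stage. On the same geometries the more reliable ωB97M-V/def2-TZVP gives this step a reaction energy of -18.8 kcal/mol.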